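Which bonds have to break and which have to be made in `C[C@@H:9]1[CH:6]=[C:2](c2ncco2)[CH2:7][C:4]1=[O:8]>>C/[CH:9]=[CH:6]/[C:2](c1ncco1)=[CH2:7].[C-:4]#[O+:8]`?

The step drawn here, read from left to right, is a cheletropic loss of carbon monoxide from a cyclic ketone to a diene.

C9-C4 and C7-C4 break. No bond forms between atoms that are apart on the left side.

What is each molecule on the left? There is one, `C[C@@H:9]1[CH:6]=[C:2](c2ncco2)[CH2:7][C:4]1=[O:8]`, a five-membered ring ketone. C4 carries O8 and is joined to C9 and C7, and C6 and C2 complete the ring with a double bond between them.

What stands on the right? There are two molecules. One is `[CH2:7]=[C:2](/[CH:6]=[CH:9]/C)c1ncco1`, an open chain with its double bonds at C9-C6 and C2-C7. The other is `[C-:4]#[O+:8]`, made of C4 and O8 alone.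

How do the other bonds differ as drawn? C9-C6 rises to a double bond and C2-C7 rises to a double bond, while C6-C2 drops to a single bond. C4-O8, drawn double in the ketone, is drawn triple in carbon monoxide, with a formal negative charge on C4 and a formal positive charge on O8.

What sits at the reacting atoms? C9 bears a methyl group and one hydrogen and is a stereocentre in the ketone. In the diene, the methyl group and C2 stand trans across C9-C6. C2 carries the oxazole ring, attached through the ring carbon between nitrogen and oxygen. C7 is a methylene group, and it is the terminal carbon of the diene.

The class is one in which one molecule becomes two; both reaction energies are taken between the separate, relaxed molecules of the two sides, the reactant side's energy being taken off the product side's; geometries, harmonic frequencies and energies are all computed at B3LYP-D3(BJ)/def2-SVP in the gas phase; each species counts as an ideal gas at 1 atm, 298.15 K. The correction of this step is -14.9 kcal/mol: its reaction energy is 29.9 kcal/mol in electronic energy and 15.0 kcal/mol in free energy. The entropy term alone comes to -12.3 kcal/mol: two molecules move and turn freely where one did, and what was vibration is now free motion; beside the entropy term stands -2.6 kcal/mol of zero-point energy and thermal enthalpy. Class aside, over 8,144 computed steps in which one molecule becomes two, none larger than 24 non-hydrogen atoms, -15.1 kcal/mol is the median correction, and from -17.1 kcal/mol to -13.3 kcal/mol lie four in five; without a class to go by, the estimate is the electronic reaction energy less 15.1 kcal/mol, give or take 2.0 kcal/mol. That margin comes from the steps counted, most of which lose a small molecule, and does not hold for every class: many steps that split a molecule take off about 18 kcal/mol. For the 454 steps counted in this class alone the correction has a median of -14.8 kcal/mol and spans -15.3 kcal/mol to -14.1 kcal/mol in four cases of five; this step's own correction lies inside that range. Knowing the class sharpens the estimate: take 14.8 kcal/mol off the electronic reaction energy of a further step to reach the one in free energy, margin 0.7 kcal/mol, as far as that range reaches from the median; what the margin covers is the correction's spread, not the error of a reaction energy. For this step the count of molecules alone leads to 14.8 kcal/mol, the calculation to 15.0 kcal/mol: a gap of 0.2 kcal/mol, inside the count's margin of 2.0 kcal/mol. Worked with the class's median, 29.9 kcal/mol less 14.8 kcal/mol comes to 15.1 kcal/mol, 0.1 kcal/mol from the computed 15.0 kcal/mol, inside the class's margin of 0.7 kcal/mol; of the two the class's rule lands nearer.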